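`C[C:9]#[N+:5][CH2-:7].COC(=O)C[C:1](C)=[CH2:2]>>COC(=O)C[C@@:1]1(C)[CH2:7][N:5]=[C:9](C)[CH2:2]1`

`C[C:9]#[N+:5][CH2-:7].C[C:1](CC#N)=[CH2:2]>>C[C:9]1=[N:5][CH2:7][C@@:1](C)(CC#N)[CH2:2]1`

The two reactions drawn here belong to one class: read from left to right, each is a 1,3-dipolar cycloaddition of a nitrile ylide to an alkene.

The (methoxycarbonyl)methyl member and the cyanomethyl member share one partner, the nitrile ylide `[CH2-:7][N+:5]#[C:9]C`, in which a methyl group sits on C9, N5 links C9 to the methylene carbon C7, and the formal charges are positive on N5 and negative on C7. They also share the reacting part of the alkene: a terminal methylene carbon C2, doubly bonded to C1, with a methyl group on C1. In both members two new bonds form, C9-C2 and C7-C1, and C2-C1 drops to a single bond. The drawing marks no bond as broken. The one group that is changed stands on C1, an atom that gains a bond. In the (methoxycarbonyl)methyl member this group is a methylene carrying a methyl ester; in the cyanomethyl member it is a methylene carrying a cyano group. Each product holds a five-membered ring with one nitrogen atom in it. In that ring C9 keeps its methyl group and is double bonded to N5, C2 and C7 are methylene carbons, and C1 carries its methyl group and the changed group.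

A barrier means, for both members, the height above the separated molecules; the geometries come from B3LYP-D3(BJ)/def2-SVP for both levels; the kind of energy and the medium stay the same throughout: electronic energy, in the gas phase; which barrier is the lower is said only for gaps over 1.0 kcal/mol.

At B3LYP-D3(BJ)/def2-SVP the calculation gives 5.1 kcal/mol for the (methoxycarbonyl)methyl member and 3.2 kcal/mol for the cyanomethyl member; the gap is 1.9 kcal/mol, and the lower barrier is the cyanomethyl member's.

The (methoxycarbonyl)methyl member's barrier stands at 8.2 kcal/mol and the cyanomethyl member's at 6.4 kcal/mol at ωB97M-V/def2-TZVP; between the two lies a gap of 1.8 kcal/mol, the cyanomethyl member being the lower.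

Going from B3LYP-D3(BJ)/def2-SVP to ωB97M-V/def2-TZVP, the barrier of the (methoxycarbonyl)methyl member moves by +3.1 kcal/mol, that of the cyanomethyl member by +3.2 kcal/mol; the cyanomethyl member's barrier less the (methoxycarbonyl)methyl member's makes a gap of -1.9 kcal/mol before the change and of -1.8 kcal/mol after, a move of 0.1 kcal/mol.

For the 84 pairs counted in this class, which 96 reactions make up, 2.8 kcal/mol is the median size of a barrier's move and 0.2 kcal/mol that of a gap's; eight of ten gaps move by 0.5 kcal/mol or less; taken over the 57 pairs whose gap is called at B3LYP-D3(BJ)/def2-SVP: the same order at ωB97M-V/def2-TZVP in 56, the other order in none, too close to call in 1; this pair is one of those counted.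

Where a further pair of the class comes in, take the gap at B3LYP-D3(BJ)/def2-SVP as the estimate of the gap at ωB97M-V/def2-TZVP, usually to within 0.5 kcal/mol; a barrier by itself moves by 2.8 kcal/mol in the median, at least twice as far as a gap (0.2 kcal/mol); these numbers are on the change of level alone, not on how true either level is.

This pair's own move of the gap, 0.1 kcal/mol, lies within the 0.5 kcal/mol that covers eight cases of ten; the pair's order holds: the cyanomethyl member has the lower barrier at B3LYP-D3(BJ)/def2-SVP and at ωB97M-V/def2-TZVP.

How often such an estimate holds was counted on some computed cases of the class; for further cases it may hold less often.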